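`COC[C@H:10]1C[NH:9]1>>COC[C-:10]1C[NH2+:9]1` is the first reaction and `OCC#[C:7][C:3]#[N:8]>>OCC#[C:7][N+:8]#[C-:3]` is the second reaction. Each is drawn with one molecule on the left and one on the right. In each the two sides are isomers: every atom that goes in is still there at the end, joined differently.

The first reaction starts from `COC[C@H:10]1C[NH:9]1`. The molecule is an aziridine, a saturated three-membered ring made of two carbons and one nitrogen. The ring nitrogen N9 carries one hydrogen. The ring carbon C10 next to it is a stereocentre in the drawing. It carries the hydrogen H10 and a methoxymethyl side chain, that is, a methylene group joined to the oxygen of a methyl ether. The other ring carbon is a plain methylene group. Two bonds change, and both involve H10. C10-H10 breaks and N9-H10 forms: the hydrogen leaves the carbon and arrives on the nitrogen directly beside it. The link between C10 and N9 is drawn as a single bond on both sides of the arrow, and the ring and the ether chain are drawn unchanged. The product `COC[C-:10]1C[NH2+:9]1` has a nitrogen N9 with two hydrogens and a formal positive charge, and a ring carbon C10 with three bonds and a formal negative charge. The two charges sit on neighbouring ring atoms, and the stereo mark that C10 bore at the start is absent from the drawing of the product. How high does the saddle point of this hydrogen shift lie above the aziridine, and what do the zero-point and thermal terms do to that height?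

Each barrier is counted from the minimum at the reactant end of the path; all stand at ωB97M-V/def2-TZVP on geometries from B3LYP-D3(BJ)/def2-SVP in the gas phase. The frequencies at B3LYP-D3(BJ)/def2-SVP give the zero-point and thermal terms; the temperature is 298.15 K. From electronic energy to free energy, the first reaction's barrier in kcal/mol reads 63.6, 60.1 (zero-point energy added), 60.2 (enthalpy), 60.1 (free energy, harmonic, 1 atm), 60.1 (free energy, low modes after Grimme, 1 M).

The second reaction starts from `OCC#[C:7][C:3]#[N:8]`. This molecule is an open chain: a hydroxymethyl group, a carbon-carbon triple bond, and a cyano group attached to the other end of that triple bond. The alkyne carbon C7 is joined to the cyano carbon C3, and C3 is joined by a triple bond to the terminal nitrogen N8. In the reaction C7-C3 breaks and C7-N8 forms. The two-atom group made of C3 and N8 stays whole: it is attached to C7 through its carbon at the start and through its nitrogen at the end. At the transition state the reacting atoms C7, C3 and N8 form a ring of three atoms. The link between C3 and N8 is drawn as a triple bond on both sides of the arrow. The product `OCC#[C:7][N+:8]#[C-:3]` is an isocyanide, in which N8 stands inside the chain with a formal positive charge and C3 is the terminal atom with a formal negative charge. The hydroxymethyl group and the alkyne are drawn unchanged, and every hydrogen keeps its partner. What does the ladder of five energies look like for this migration?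

The second reaction's barrier in kcal/mol: electronic energy 62.6; with zero-point energy 60.4; enthalpy 60.5; free energy (harmonic, 1 atm) 59.8; free energy (low modes after Grimme, 1 M) 60.1.

Read off the drawings, the two reactions are alike in several respects. Both convert a molecule free of formal charges into an isomer with a positive nitrogen directly bonded to a negative carbon. In both, a bond to carbon is given up and a bond to nitrogen is made. Both molecules carry an oxygen function on a methylene group that takes no part in the bond changes: a methyl ether in the first reaction, a free hydroxyl group in the second reaction. They are unlike in much else. The first reaction takes place on a saturated ring and keeps it, whereas the molecule of the second reaction is drawn as a chain with two triple bonds. In the first reaction the negative carbon is a ring atom with three neighbours; in the second reaction it is a terminal atom with one neighbour. What moves is a single atom in the first reaction and the point of attachment of a two-atom group in the second reaction. On one point of the comparison, in the first reaction a hydrogen is among the atoms whose bonds form or break, in the second reaction none is; both start from one molecule and end as one. What does the zero-point energy do to each barrier? In the calculation, adding zero-point energy moves the first reaction's barrier by -3.5 kcal/mol and the second reaction's by -2.2 kcal/mol: the first reaction's step is the lower by 1.3 kcal/mol. For the step behind the enthalpy, the computed values say that from enthalpy to free energy (harmonic, 1 atm) the first reaction's barrier shifts by -0.1 kcal/mol and the second's by -0.7 kcal/mol: the two steps are about the same. How do the two zero-point steps stand among other computed reactions of their own kind? Among the 2,900 computed reactions from one molecule with a hydrogen among the atoms whose bonds form or break the zero-point step has a median of -3.7 kcal/mol and its first and last tenth at -5.5 kcal/mol and -2.6 kcal/mol: the first reaction's, -3.5 kcal/mol, lies between these two tenths. The second reaction's zero-point step, -2.2 kcal/mol, lies between the first and the last tenth of the 4,051 computed reactions from one molecule with no hydrogen among the atoms whose bonds form or break: median -1.8 kcal/mol, first and last tenth -3.3 kcal/mol and -0.8 kcal/mol. The final entry of each ladder stands at another standard state. Moving the standard state from 1 atm to 1 M leaves both free-energy barriers as they are: in each reaction one species goes in and one saddle point comes out. Where does that leave the two barriers relative to each other? According to the calculation, in electronic energy the first reaction's barrier is the higher by 1.0 kcal/mol; in free energy (low modes after Grimme, 1 M) the two are equal: the gap has closed. For this pair, the zero-point step is the lower where a hydrogen is among the atoms whose bonds form or break, as in 81 of 100 pairs of this kind.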